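What do the drawn structures alone say? The reactant `[H]/[N:3]=[C:5]1\OC[C@@H:4]1[OH:6]` is a four-membered ring that holds one oxygen. Its carbon C5 carries an exocyclic imine nitrogen, N3, which bears one hydrogen. The neighbouring ring carbon C4 carries a hydroxyl group, O6 with H6. So the hydroxyl group and the imine nitrogen sit on adjacent ring carbons. In the product `[NH2:3][C:5]1=[O+]C[C@@H:4]1[O-:6]` the hydrogen has changed places: O6-H6 breaks and N3-H6 forms. N3 now bears two hydrogens, O6 is drawn with a negative formal charge, and the ring oxygen is drawn with a positive one. At the saddle point the reacting atoms form a ring of five atoms.

The whole step, with labels, is `[H]/[N:3]=[C:5]1\OC[C@@H:4]1[OH:6]>>C1[O+]=[C:5]([NH2:3])[C@H:4]1[O-:6]`. The saddle point and the minima on both sides of it were optimised at B3LYP-D3(BJ)/def2-SVP; every other level is a single point on those geometries.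

What has to be known now? How high is the climb for this hydrogen transfer? What does the product end of the path cost? And how much does the answer move when the level changes while the geometries stay?

A convention comes before any energy: energies are given in electronic energy at B3LYP-D3(BJ)/def2-SVP in the gas phase, unless something else is named, and a barrier is counted from the minimum at the reactant end of the path.

How high, then, at the geometry's own level? The calculation gives a barrier of 40.0 kcal/mol in electronic energy above the minimum at the reactant end of the path at B3LYP-D3(BJ)/def2-SVP in the gas phase. What does the same functional give when its dispersion term is left away? The answer from the calculation is a barrier of 40.1 kcal/mol in electronic energy above the minimum at the reactant end of the path at B3LYP/def2-SVP//B3LYP-D3(BJ)/def2-SVP in the gas phase. And the other functional, with its own basis set? There the calculation gives a barrier of 41.8 kcal/mol in electronic energy above the minimum at the reactant end of the path at ωB97M-V/def2-TZVP//B3LYP-D3(BJ)/def2-SVP in the gas phase.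

Where does the product minimum lie? At the geometry's own level the calculation gives a reaction energy of 34.0 kcal/mol in electronic energy between the minima at the two ends of the path at B3LYP-D3(BJ)/def2-SVP in the gas phase. For the next level it gives a reaction energy of 33.9 kcal/mol in electronic energy between the minima at the two ends of the path at B3LYP/def2-SVP//B3LYP-D3(BJ)/def2-SVP in the gas phase. For the third it gives a reaction energy of 34.7 kcal/mol in electronic energy between the minima at the two ends of the path at ωB97M-V/def2-TZVP//B3LYP-D3(BJ)/def2-SVP in the gas phase.

What remains is the size of each shift of the barrier against the geometry's own level, in the same order of levels. According to the calculation, going from B3LYP-D3(BJ)/def2-SVP to B3LYP/def2-SVP//B3LYP-D3(BJ)/def2-SVP, in electronic energy in the gas phase, moves the barrier, counted from the minimum at the reactant end of the path, by 0.2 kcal/mol, which counts as about the same. According to the calculation again, going from B3LYP-D3(BJ)/def2-SVP to ωB97M-V/def2-TZVP//B3LYP-D3(BJ)/def2-SVP, in electronic energy in the gas phase, raises the barrier, counted from the minimum at the reactant end of the path, by 1.8 kcal/mol.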